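`[BH3-:7][NH3+:1].Fc1cc(F)cc([N:5]=[CH2:2])c1`

Two bonds have to be made, H1-N5 and H7-C2, and two have to be broken, H1-N1 and B7-H7, in this reaction: `[BH3-:7][NH3+:1].Fc1cc(F)cc([N:5]=[CH2:2])c1>>[BH2:7][NH2:1].Fc1cc(F)cc([NH:5][CH3:2])c1`. As drawn, from left to right, this step is a transfer of two hydrogens from an amine borane to an imine.

Read the left side the way you read a reagent label: B7 and N1 are bonded to each other, N1 carries H1 among its hydrogens, and B7 carries H7 among its hydrogens. The drawing puts a formal minus charge on B7 and a formal plus charge on N1. On the other partner, N5 sits on a benzene ring with two fluorines and is doubly bonded to C2, a methylene end. Each hydrogen has a new place to go: H1 moves from N1 to N5, and H7 moves from B7 to C2. C2-N5 drops to a single bond. On the right side of the drawing, the formal charges are gone, N5 carries the former H1, C2 carries the former H7, and B7 and N1 stay joined in the small partner.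

To put numbers on this step, energies are given in electronic energy at B3LYP-D3(BJ)/def2-SVP in the gas phase, unless something else is named, and a barrier is counted from the complex of the two partners. For the bonds, by bond order is meant the Wiberg bond order in the IAO basis. The path has a single stage.

Where does the transition state lie? The transition state comes at 43% of the stretch of the path in which the bonds change.

And how high is the pass the two partners have to cross? The calculation puts it at a barrier of 11.9 kcal/mol in electronic energy above the complex of the two partners at B3LYP-D3(BJ)/def2-SVP in the gas phase. Next to it stands a barrier of 16.6 kcal/mol in electronic energy above the complex of the two partners at ωB97M-V/def2-TZVP//B3LYP-D3(BJ)/def2-SVP in the gas phase.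

Now look at the two hydrogens in transit, H1 and H7, with the bonds they are leaving and the bonds they are making. 43% into the stretch of the path in which the bonds change, the electronic energy at B3LYP-D3(BJ)/def2-SVP in the gas phase stands at 11.9 kcal/mol above the complex of the two partners; H1-N5 is 1.49 Å long (bond order 0.28), H7-C2 is 1.40 Å long (0.43), H1-N1 is 1.15 Å long (0.62), B7-H7 is 1.38 Å long (0.51).

How far have the bond changes come at the transition state? Judged by how far the bond changes have come at the transition state, 35% on average (under 40% early, over 60% late), the transition state is early; the per cent of the stretch says where it lies on the way, which is another measure.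

Then look once more at H1-N5 and H7-C2, the new bonds, and at H1-N1 and B7-H7, the bonds being lost. 97% into the stretch of the path in which the bonds change, the electronic energy at B3LYP-D3(BJ)/def2-SVP in the gas phase stands at 19.0 kcal/mol below the complex of the two partners; H1-N5 is 1.02 Å long (bond order 0.87), H7-C2 is 1.11 Å long (0.87), H1-N1 is 2.12 Å long (0.03), B7-H7 is 1.89 Å long (0.07). The point at 97% of that stretch is not the path's end: its energy stands 11.7 kcal/mol above the minimum at the product end of the path. Across the step, the calculation gives a -30.7 kcal/mol reaction energy in electronic energy between the minima at the two ends of the path at B3LYP-D3(BJ)/def2-SVP in the gas phase.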